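The question is which bonds change in `Clc1cccc([C:9](=[CH:7]/[CH:11]=[CH2:10])/[CH:2]=[CH:5]\[CH3:1])c1>>Clc1cccc([C:9](/[CH:7]=[CH:11]\[CH3:10])=[CH:2]/[CH:5]=[CH2:1])c1`, and between which named atoms. H1-C10 forms and H1-C1 breaks. The step drawn here, read from left to right, is a [1,7]-sigmatropic hydrogen shift. With the labels removed, the two sides are one and the same structure, and the labels alone tell them apart.

The reactant is an open chain of seven carbons, in the order C1, C5, C2, C9, C7, C11, C10, with double bonds at C5-C2, C9-C7 and C11-C10. C1 is a methyl carbon, bearing H1 and two further hydrogens. C10 is a methylene end with two hydrogens. C5, C2, C7 and C11 each bear one hydrogen. C9 bears none; it carries a phenyl ring of six carbons, with a chlorine meta to C9. The ring and its chlorine carry no changing bond. As drawn, C9 and C1 stand cis across C5-C2, and C2 and C11 stand cis across C9-C7.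

Along the chain, C1-C5 rises to a double bond, C5-C2 drops to a single bond, C2-C9 rises to a double bond, C9-C7 drops to a single bond, C7-C11 rises to a double bond and C11-C10 drops to a single bond. Each of these six remains a bond between the same two carbons, and H1 is the one atom that changes its partner.

The product has its methyl group at C10, which bears the former H1 and two further hydrogens, and its methylene end at C1, which holds two hydrogens; C9 keeps the chlorophenyl ring and now has its double bond to C2. As drawn, C7 and C5 stand cis across C2-C9, and C9 and C10 stand cis across C7-C11.

Counted from the reactant at its lowest located minimum; in this class one molecule passes through the saddle point; all at B3LYP-D3(BJ)/def2-SVP, geometries and harmonic frequencies too, as an ideal gas at 298.15 K and 1 atm. The Gibbs free energy of activation is the electronic barrier plus the changes in zero-point energy and thermal enthalpy, plus the entropy term, which is minus the temperature times the change in entropy. This reaction's barrier: 21.0 kcal/mol in electronic energy, 20.3 kcal/mol in free energy; the correction is -0.7 kcal/mol. 333 reactions counted for the class: a median correction of -0.6 kcal/mol, four in five between -1.4 kcal/mol and 0.0 kcal/mol; here it lies inside that range. Taking 0.6 kcal/mol off the electronic barrier of each of these reactions gave the one in free energy to within 0.8 kcal/mol in at least four cases in five: the margin to keep. What the median correction gives here, 20.4 kcal/mol, misses the computed 20.3 kcal/mol by 0.1 kcal/mol: inside the margin.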